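What the forecaster could see was the drawn reaction `C=C[CH:2]([NH2:8])[CH2:6][C:1](C)=O>>C=C[CH:2]=[CH2:6].C[C:1](=O)[NH2:8]`, the list of bonds that change, and the method by which the answer was to be judged. What it could not see was any number from the calculation: no geometry of the saddle point, no energy, no bond order. The case is therefore one in which reasoning from structure alone can be set beside the result, item by item.

The structures themselves say this much. In the reactant `C=C[CH:2]([NH2:8])[CH2:6][C:1](C)=O` the amino nitrogen N8 sits on C2, which also carries a vinyl group; C2 is bonded to the methylene carbon C6, and C6 to the carbonyl carbon C1. In the products `C=C[CH:2]=[CH2:6]` and `C[C:1](=O)[NH2:8]` the nitrogen is found on C1. C1-N8 forms, C1-C6 breaks, N8-C2 breaks, and C2-C6 rises to a double bond. The four reacting atoms make up a ring of four at the transition state.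

The forecaster reasoned that a four-centre arrangement of this kind should sit high above the reactant. It thought that two features would soften the cost. The carbonyl carbon was expected to accept the nitrogen readily, with charge spreading onto oxygen, so that the new bond to C1 should be the somewhat shorter of the two bonds to nitrogen. The vinyl group on C2 was expected to ease the departure of nitrogen, so that the bond to C2 should be stretched well beyond a normal single bond. The forecaster judged that a diene and an amide would be low in energy, and it inferred that a reaction with little driving force either way should have a central transition state.

The geometry comes before the energies. At the saddle point the calculation gives lengths of 1.56 Å for C1-N8 and 1.78 Å for C1-C6 and 2.06 Å for N8-C2 at the transition state. For the electronic description a convention is needed: by bond order is meant the Wiberg bond order in the IAO basis, by charge the IAO charge, at B3LYP-D3(BJ)/def2-SVP on the data set's geometries. With that convention the calculation gives a bond order of 0.81 for C1-N8 at the transition state and a bond order of 0.38 for N8-C2. The carbon-carbon bond of the ring is described by a comparison: the bond order of C1-C6 at the transition state, 0.61, is larger than that of N8-C2, 0.38. The fourth edge of the ring shows a bond order of 1.21 for C2-C6 at the transition state. Expressed as shares of the change between the two sides, C1-N8 has made 67% of its change in bond order, and N8-C2 has made 62% of its change in bond order. For the remaining bond, C1-C6 has made 37% of its change in bond order. As an overall measure, the three forming and breaking bonds have made 55% of their change in bond order on average, and the calculation gives a synchronicity of 0.83 at the transition state.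

For the energies the convention is as follows: the level is B3LYP-D3/TZVP in the gas phase and the energies are given in electronic energy, unless something else is named; a barrier is counted from the reactant as the data set optimised it on its own. Bond orders and charges are ours, at B3LYP-D3(BJ)/def2-SVP on the geometries of the RGD1 data set; the energies are that set's own, at B3LYP-D3/TZVP; the set assigned the saddle point to this reaction with a trained classifier, and it reports no path followed from it at a DFT level. The calculation gives a barrier of 57.2 kcal/mol in electronic energy at B3LYP-D3/TZVP in the gas phase (above the reactant as the data set optimised it on its own). For the back reaction it gives a reverse barrier of 56.8 kcal/mol in electronic energy at B3LYP-D3/TZVP in the gas phase (above the separate products, each as the data set optimised it on its own). The balance of the two sides is a reaction energy in electronic energy at B3LYP-D3/TZVP in the gas phase (between the molecules of the two sides, each as the data set optimised it on its own) that comes to 0.4 kcal/mol.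

The verdicts can now be taken one at a time. On the height of the saddle point: the blind forecast of 48.0 kcal/mol for the barrier in electronic energy at B3LYP-D3/TZVP in the gas phase (above the reactant as the data set optimised it on its own) lies 9.2 kcal/mol under the calculated value. On the forming bond to nitrogen: the blind forecast of 1.95 Å for C1-N8 at the transition state is 0.39 Å longer than the calculated value. On the breaking bond to nitrogen: the forecast of 2.05 Å for N8-C2 is 0.01 Å shorter than the calculated value and counts as a hit. On the character of the saddle point: the blind forecast that the transition state would be central holds: this is a central transition state.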